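`C[N+:7]([B-:4](F)(F)[CH2:8][C:5](c1cccnc1)=[CH2:2])=[CH2:1]>>C[N:7]([B:4](F)F)[CH2:1][CH2:2][C:5](c1cccnc1)=[CH2:8]`

`C[N+:7]([B-:4](F)(F)[CH2:8][C:5](c1ccc(C#N)cc1)=[CH2:2])=[CH2:1]>>C[N:7]([B:4](F)F)[CH2:1][CH2:2][C:5](c1ccc(C#N)cc1)=[CH2:8]`

Taken from left to right as drawn, each of the two reactions is a transfer of the allyl group from boron to the imine carbon within the adduct of an allylborane with an imine, over a ring of six, giving an aminoborane.

The 3-pyridyl member and the 4-cyanophenyl member share six labelled atoms, N7, C1, C2, C5, C8 and B4, and on both sides of each reaction N7 carries a methyl group and B4 carries two fluorines. On the left-hand side stands a single molecule in which B4 is bonded to N7 and to the methylene carbon C8. B4 bears a formal negative charge and N7 a formal positive one. N7 is double-bonded to the methylene carbon C1. From C8 the chain passes to C5, which is double-bonded to the methylene carbon C2. The right-hand side is again a single molecule, now with no formal charges, and B4 has three neighbours. It has a new bond, C2-C1, which gives a chain running from N7 through C1 and C2 to C5. C8-B4 is gone, which leaves C8 as a terminal methylene carbon. C5-C8 rises to a double bond, while C2-C5 and N7-C1 each drop to a single bond. The one group that is changed stands on C5, an atom whose bonds change, on the left-hand side and on the right-hand side alike. In the 3-pyridyl member it is a pyridine ring. In the 4-cyanophenyl member it is a benzene ring that bears a cyano group.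

Either member's reaction energy is a difference between the reactant and the product, each at its lowest located minimum: right-hand side less left-hand side; the reaction energies compared are electronic ones, for the gas phase; the structures of reactants and products were optimised once, at B3LYP-D3(BJ)/def2-SVP, and both levels use them; lower means further towards the negative; at 1.0 kcal/mol or less apart, two reaction energies are too close to call.

Taken at B3LYP-D3(BJ)/def2-SVP, the reaction energy is -23.7 kcal/mol in the 3-pyridyl member's case and -23.9 kcal/mol in the 4-cyanophenyl member's; with a difference of 0.2 kcal/mol no lower member is named.

The reaction energies at ωB97M-V/def2-TZVP are -23.3 kcal/mol (the 3-pyridyl member) and -24.5 kcal/mol (the 4-cyanophenyl member); the difference comes to 1.2 kcal/mol, and the lower value belongs to the 4-cyanophenyl member.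

Subtracting the 3-pyridyl member's reaction energy from the 4-cyanophenyl member's gives the energy of a formal exchange: the 4-cyanophenyl member's reaction forwards, the 3-pyridyl member's backwards.

As the level changes, the 3-pyridyl member's reaction energy shifts by +0.4 kcal/mol, the 4-cyanophenyl member's by -0.6 kcal/mol; the difference was -0.2 kcal/mol and becomes -1.2 kcal/mol: a change of 1.0 kcal/mol.

From 134 reactions of this class 182 pairs were formed and counted: signs aside, the median is 0.6 kcal/mol for a reaction energy's shift and 0.6 kcal/mol for a difference's change, and 1.0 kcal/mol bounds the change in eight pairs out of ten; of 102 pairs with a lower member at B3LYP-D3(BJ)/def2-SVP, that member is still the lower at ωB97M-V/def2-TZVP in 89, the other one in none, and the call is too close in 13; this pair was itself counted for the class.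

Given a further pair from this class, the difference at B3LYP-D3(BJ)/def2-SVP is kept as the estimate at ωB97M-V/def2-TZVP, with 1.0 kcal/mol either way covering eight cases out of ten; in 89 of the 102 ranked pairs the lower member stays the same; for a single reaction energy the median shift, 0.6 kcal/mol, is not above the 0.6 kcal/mol by which a difference changes; whether either level is right in itself, these counts do not say.

For this pair the rule is off by 1.0 kcal/mol, a miss within the 1.0 kcal/mol that covers eight pairs in ten; the call is too close at B3LYP-D3(BJ)/def2-SVP; at ωB97M-V/def2-TZVP the lower reaction energy belongs to the 4-cyanophenyl member.

How often such an estimate holds was counted on some computed cases of the class; for further cases it may hold less often.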